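`CO[Si](OC)(OC)[C:9](=[CH2:2])[CH2:7][Se@@:3](C)=[O:5]>>CO[Si](OC)(OC)[C:9]([CH2:2][O:5][Se:3]C)=[CH2:7]`

`CC(C)(C)O[C:9](=[CH2:2])[CH2:7][Se@@:3](C)=[O:5]>>CC(C)(C)O[C:9]([CH2:2][O:5][Se:3]C)=[CH2:7]`

One class holds both reactions shown: taken from left to right as drawn, either one is a [2,3]-sigmatropic rearrangement of an allylic sulfoxide or selenoxide (the Mislow-Evans type).

One group is all that separates the two structures: C9 carries a trimethoxysilyl group in the trimethoxysilyl member and a tert-butoxy group in the tert-butoxy member, bound through silicon in one and through oxygen in the other. In both members the left-hand side is an allylic selenoxide: C2 is a terminal methylene, double-bonded to C9, and C7 is a methylene linking C9 to Se3, which carries a methyl group and is double-bonded to O5. The right-hand side is the rearranged isomer: C7 is now the terminal methylene, and C2 is a methylene linked through O5 to Se3. The right-hand side has a bond that the left-hand side lacks, C2-O5, and the bond C7-Se3 is gone. As drawn, C9-C7 is single on the left and double on the right; C2-C9 and Se3-O5 are double on the left and single on the right. On both sides the changed group sits directly on C9, an atom of both C9-C7 and C2-C9, and next to C2 and C7, the carbons of the new bond to O5 and the broken bond to Se3.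

In the solvent model no structure is relaxed again: reactants and products stand as optimised in the gas phase; the level B3LYP-D3(BJ)/def2-SVP and electronic energy are common to the four reaction energies; right-hand side less left-hand side, taken between the reactant and the product, each at its lowest located minimum: that is either member's reaction energy; lower means more negative or less positive, and a lower member is named only where the two differ by more than 1.0 kcal/mol.

In the gas phase, -15.5 kcal/mol is computed as the reaction energy of the trimethoxysilyl member, -16.8 kcal/mol as that of the tert-butoxy member: the tert-butoxy member is lower in reaction energy by 1.3 kcal/mol.

In a conductor-like polarizable continuum model of toluene the trimethoxysilyl member shows a reaction energy of -13.8 kcal/mol, the tert-butoxy member one of -14.4 kcal/mol; with a difference of 0.6 kcal/mol no lower member is named.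

Subtracting the trimethoxysilyl member's reaction energy from the tert-butoxy member's gives the energy of a formal exchange: the tert-butoxy member's reaction forwards, the trimethoxysilyl member's backwards.

On going from the gas phase to the conductor-like model of toluene the reaction energy of the trimethoxysilyl member shifts by +1.7 kcal/mol, the one of the tert-butoxy member by +2.4 kcal/mol; that takes the difference from -1.3 kcal/mol to -0.6 kcal/mol: a change of 0.7 kcal/mol.

For 66 counted pairs from 59 reactions of the class, 0.2 kcal/mol is the median size of a difference's change, 2.4 kcal/mol that of a reaction energy's shift; in eight pairs out of ten the change is 0.5 kcal/mol or less; for the 39 pairs that can be ranked in the gas phase, the ranking in the conductor-like model of toluene is the same in 29, reversed in none and too close to call in 10; the pairs counted for the class include this pair.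

For a pair of the class that was not counted, estimate the difference in the conductor-like model of toluene by the one in the gas phase; eight times out of ten the two lie within 0.5 kcal/mol; the lower member stays the lower in 29 of 39 pairs that can be ranked; one reaction energy alone shifts by 2.4 kcal/mol in the median, at least double the 0.2 kcal/mol of a difference; the 0.5 kcal/mol reflects how the differences scatter, not how accurate the continuum model is.

Carried over unchanged, this pair's difference would be off by 0.7 kcal/mol, outside the 0.5 kcal/mol allowed; the ranking that can be given in the gas phase, with the tert-butoxy member lower, is too close to call in the conductor-like model of toluene.

How often such an estimate holds was counted on some computed cases of the class; for further cases it may hold less often.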